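Question: what does the reaction `C1COC([C:6]([O:4][CH2:7][C:9]#[CH:2])=[CH2:1])O1>>C1COC([C:6](=[O:4])[CH2:1][CH:2]=[C:9]=[CH2:7])O1` do to its bonds on the way from the reactant end of the path to the product end, and how high is its barrier?

Answer: The bond C1-C2 has to be made and the bond O4-C7 has to be broken. In the reactant, O4 is an ether oxygen that links C6 to C7. C6 carries a double bond to the terminal methylene carbon C1, and it also carries a carbon of a five-membered ring with two oxygen atoms; that ring stands unchanged in both drawings. C7 is a methylene carbon joined to C9, and C9 is joined by a triple bond to C2, the terminal alkyne carbon with its one hydrogen. Reading along the chain gives C1, C6, O4, C7, C9 and C2, with C1 and C2 at its two ends. These are the reacting atoms, and at the transition state they form a ring of six atoms.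

The drawn product shows what else has to change. C6-O4 rises to a double bond, which makes C6 a ketone carbon. C1-C6 drops to a single bond, and C1 is then a methylene carbon between C6 and C2. C7-C9 rises to a double bond, and C9-C2 goes from triple to double as drawn, so C2, C9 and C7 make up the allene.

The step drawn here, read from left to right, is a propargyl Claisen-type [3,3]-sigmatropic rearrangement to an allene.

The path can now be followed. Barriers are counted from the minimum at the reactant end of the path; unless something else is named they are given in electronic energy, in the gas phase, at B3LYP-D3(BJ)/def2-SVP. By bond order is meant the Wiberg bond order in the IAO basis, by charge the IAO charge.

The two bonds to look at along it are C1-C2, the one being made, and O4-C7, the one being broken. In the calculation, at 3% of the stretch of the path in which the bonds change the electronic energy at B3LYP-D3(BJ)/def2-SVP in the gas phase is 12.3 kcal/mol above the minimum at the reactant end of the path, with C1-C2 at 2.61 Å (bond order 0.05), O4-C7 at 1.47 Å (0.88).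

Where does the transition state lie on this stretch? The transition state comes at 41% of the stretch of the path in which the bonds change.

How high is it? The calculation gives a barrier of 23.2 kcal/mol in electronic energy above the minimum at the reactant end of the path at B3LYP-D3(BJ)/def2-SVP in the gas phase. Beside it stands a barrier of 27.6 kcal/mol in electronic energy above the minimum at the reactant end of the path at ωB97M-V/def2-TZVP//B3LYP-D3(BJ)/def2-SVP in the gas phase.

How far have the bond changes come there? Judged by how far the bond changes have come at the transition state, 39% on average (under 40% early, over 60% late), the transition state is early; the per cent of the stretch says where it lies on the way, which is another measure.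

Along the path the bonds change in one stage.

Look again at C1-C2 and O4-C7. At 49% of the stretch of the path in which the bonds change the electronic energy at B3LYP-D3(BJ)/def2-SVP in the gas phase is 22.1 kcal/mol above the minimum at the reactant end of the path, with C1-C2 at 2.06 Å (bond order 0.48), O4-C7 at 1.83 Å (0.44). The point at 49% of that stretch is not the path's end: its energy stands 48.4 kcal/mol above the minimum at the product end of the path. The step has a -26.3 kcal/mol reaction energy in electronic energy between the minima at the two ends of the path at B3LYP-D3(BJ)/def2-SVP in the gas phase.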